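Which bonds change in the step below, what barrier does the calculation give for it, and what does that say for a next step of its class?

In the tetrazine `CC(=O)OC[c:10]1[n:1][n:4][cH:11][n:6][n:3]1`, the ring carbon C10 bears an acetoxymethyl group and is flanked by N1 and N3, while the ring carbon C11 bears a hydrogen and is flanked by N4 and N6. In the ethyne `[CH:8]#[CH:5]`, C8 and C5 each bear one hydrogen. The reaction as drawn is `CC(=O)OC[c:10]1[n:1][n:4][cH:11][n:6][n:3]1.[CH:8]#[CH:5]>>CC(=O)OC[C@:10]12[N:1]=[N:4][C@H:11]([N:6]=[N:3]1)[CH:5]=[CH:8]2`.

The step drawn here, read from left to right, is a Diels-Alder reaction of an azine with an alkyne.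

Two bonds form: C10-C8 and C11-C5. The triple bond C8-C5 drops to a double bond. In the ring, C10-N1, C10-N3, N4-C11 and N6-C11 each drop to a single bond, and N1-N4 and N3-N6 each rise to a double bond. The new product is bicyclic: three two-atom bridges, N1-N4, N3-N6 and C8-C5, now join C10 and C11. C10 bears the acetoxymethyl group at its bridgehead, and C11 bears its hydrogen.

Electronic energies in the gas phase, barriers from the separated molecules; both levels on geometries from B3LYP-D3(BJ)/def2-SVP.

Between B3LYP-D3(BJ)/def2-SVP and B3LYP-D3(BJ)/def2-TZVP this step's barrier moves by +3.3 kcal/mol: from 11.2 kcal/mol to 14.5 kcal/mol.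

The moves of 182 steps computed alike in its class have the median +3.0 kcal/mol; between +2.5 kcal/mol and +4.0 kcal/mol fall eight of ten moves: this step lies inside that span.

Take what B3LYP-D3(BJ)/def2-SVP gives for the barrier of a next step computed alike, add the class's median, and the result estimates the B3LYP-D3(BJ)/def2-TZVP barrier within an allowance of 1.0 kcal/mol: for eight of ten or more of the counted steps the allowance was enough.

Taken as it is, this step's barrier at B3LYP-D3(BJ)/def2-SVP misses the one at B3LYP-D3(BJ)/def2-TZVP by 3.3 kcal/mol; after the median is added the sum, 14.2 kcal/mol, stands 0.3 kcal/mol away, within the allowance.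

This step is one of the 182 steps counted.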